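The ring of atoms in which the bonds change is, at the saddle point of `COC(=O)[CH:5]=[N+:7]=[N-:1].CC[C:3](C)=[CH2:9]>>CC[C@:3]1(C)[C@H:5](C(=O)OC)[N:7]=[N:1][CH2:9]1`, a ring of five reacting atoms: C5, N7, N1, C9 and C3. The step drawn here, read from left to right, is a 1,3-dipolar cycloaddition of a diazo compound to an alkene. The diazo compound `COC(=O)[CH:5]=[N+:7]=[N-:1]` is methyl diazoacetate. Its reacting chain runs from C5 through N7 to N1, and it is drawn with double bonds along its length. C5 bears one hydrogen and the methyl ester group, attached through the carbonyl carbon. N7 is drawn with a formal positive charge, and N1, the end of the chain, with a formal negative charge. The alkene `CC[C:3](C)=[CH2:9]` has its double bond between C3 and C9. C9 is a methylene end with two hydrogens. C3 bears a methyl group and an ethyl group and has no hydrogen. Two bonds form. C5-C3 forms between the ester-bearing carbon of the diazo compound and the alkene carbon with the methyl and ethyl groups. N1-C9 forms between the end nitrogen and the methylene end. C5-N7 drops to a single bond, and C3-C9 drops to a single bond. N7-N1 is drawn as a double bond on both sides of the arrow. The product `CC[C@:3]1(C)[C@H:5](C(=O)OC)[N:7]=[N:1][CH2:9]1` holds a new ring of five atoms, closed by the two new bonds, with a nitrogen-nitrogen double bond in it and no formal charges. C3 now has four carbon neighbours: the methyl group, the ethyl group, C5 and C9. C5 now bears its hydrogen, the ester group, C3 and N7, and both C3 and C5 are drawn as stereocentres of defined configuration. Both barriers count from the separated molecules, at B3LYP-D3(BJ)/def2-SVP in the gas phase, with geometries and harmonic frequencies of that level; in this class two molecules meet at the saddle point. Vibrations keep half a quantum each even at absolute zero: the zero-point energy; its change on the way to the saddle point goes into the barrier. A correction of +1.4 kcal/mol leads from 16.8 kcal/mol in electronic energy to 18.2 kcal/mol with zero-point energy. 641 reactions counted for the class: a median correction of +1.6 kcal/mol, four in five between +1.2 kcal/mol and +2.0 kcal/mol. Adding 1.6 kcal/mol to the electronic barrier of each of these reactions gave the one with zero-point energy to within 0.4 kcal/mol in at least four cases in five: the margin to keep. Here: 16.8 kcal/mol plus 1.6 kcal/mol makes 18.4 kcal/mol, against 18.2 kcal/mol computed: 0.2 kcal/mol apart, inside the margin.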